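A: The step as drawn is `C[C:3](=[CH2:7])[O:4][CH2:9]/[CH:8]=[CH:2]/c1cccc(F)c1>>C[C:3]([CH2:7][C@@H:2](c1cccc(F)c1)[CH:8]=[CH2:9])=[O:4]`. C3 carries a methyl group and O4, and a double bond joins it to the methylene carbon C7. O4 is also bonded to the methylene carbon C9, and C9 to C8. A double bond joins C8 to C2, and C2 bears the phenyl ring with its fluorine.

B: Which bonds must change to reach the right-hand side?

A: C7-C2 forms and O4-C9 breaks. C3-O4 rises to a double bond, and so does C9-C8. C7-C3 drops to a single bond, and so does C8-C2.

A: The step drawn here, read from left to right, is a Claisen-type [3,3]-sigmatropic rearrangement of an allyl vinyl or allyl aryl ether, sulfide or amine.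

B: Where does the geometry come from?

A: The saddle point and the minima on both sides were optimised at B3LYP-D3(BJ)/def2-SVP, and every other level is a single point on those geometries. In the calculation, the reacting atoms at the saddle point form a ring of six atoms, in the shape of a boat.

B: So the questions are these. How high is the barrier at that level? What number does each other level give for this saddle point?

A: Unless something else is named, barriers are counted from the reactant at its lowest located minimum and given in electronic energy, in the gas phase, at B3LYP-D3(BJ)/def2-SVP. The step has a barrier that comes to 29.5 kcal/mol in electronic energy above the reactant at its lowest located minimum at B3LYP-D3(BJ)/def2-SVP in the gas phase.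

B: And the single points, starting from the same basis set?

A: With the basis set kept, the calculation arrives at a barrier that comes to 34.8 kcal/mol in electronic energy above the reactant at its lowest located minimum at B3LYP/def2-SVP//B3LYP-D3(BJ)/def2-SVP in the gas phase. A change of basis set brings a barrier that comes to 27.5 kcal/mol in electronic energy above the reactant at its lowest located minimum at B3LYP-D3(BJ)/def2-TZVP//B3LYP-D3(BJ)/def2-SVP in the gas phase.

B: What do the other functionals give on that basis set?

A: The first of them gives a barrier that comes to 31.7 kcal/mol in electronic energy above the reactant at its lowest located minimum at PBE0-D3(BJ)/def2-TZVP//B3LYP-D3(BJ)/def2-SVP in the gas phase. Next comes a barrier that comes to 35.3 kcal/mol in electronic energy above the reactant at its lowest located minimum at ωB97X-D/def2-TZVP//B3LYP-D3(BJ)/def2-SVP in the gas phase. Then comes a barrier that comes to 35.7 kcal/mol in electronic energy above the reactant at its lowest located minimum at ωB97M-V/def2-TZVP//B3LYP-D3(BJ)/def2-SVP in the gas phase.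

B: Now the reaction energies, in the same order.

A: The optimised minima have a reaction energy of -14.7 kcal/mol in electronic energy between the reactant and the product, each at its lowest located minimum at B3LYP-D3(BJ)/def2-SVP in the gas phase. The first single point gives a reaction energy of -11.1 kcal/mol in electronic energy between the reactant and the product, each at its lowest located minimum at B3LYP/def2-SVP//B3LYP-D3(BJ)/def2-SVP in the gas phase. The second brings a reaction energy of -14.5 kcal/mol in electronic energy between the reactant and the product, each at its lowest located minimum at B3LYP-D3(BJ)/def2-TZVP//B3LYP-D3(BJ)/def2-SVP in the gas phase. Next stands a reaction energy of -15.3 kcal/mol in electronic energy between the reactant and the product, each at its lowest located minimum at PBE0-D3(BJ)/def2-TZVP//B3LYP-D3(BJ)/def2-SVP in the gas phase. Then comes a reaction energy of -17.2 kcal/mol in electronic energy between the reactant and the product, each at its lowest located minimum at ωB97X-D/def2-TZVP//B3LYP-D3(BJ)/def2-SVP in the gas phase. The last single point gives a reaction energy of -17.2 kcal/mol in electronic energy between the reactant and the product, each at its lowest located minimum at ωB97M-V/def2-TZVP//B3LYP-D3(BJ)/def2-SVP in the gas phase.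

B: How far does each barrier lie from the one at the level of the geometry?

A: Take the single point on the same basis set: from B3LYP-D3(BJ)/def2-SVP to B3LYP/def2-SVP//B3LYP-D3(BJ)/def2-SVP the barrier, counted from the reactant at its lowest located minimum, rises by 5.3 kcal/mol; both barriers are in electronic energy in the gas phase. For the change of basis set, from B3LYP-D3(BJ)/def2-SVP to B3LYP-D3(BJ)/def2-TZVP//B3LYP-D3(BJ)/def2-SVP the barrier, counted from the reactant at its lowest located minimum, falls by 2.0 kcal/mol; both barriers are in electronic energy in the gas phase.

B: And the other functionals?

A: In the same order, from B3LYP-D3(BJ)/def2-SVP to PBE0-D3(BJ)/def2-TZVP//B3LYP-D3(BJ)/def2-SVP the barrier, counted from the reactant at its lowest located minimum, rises by 2.2 kcal/mol; both barriers are in electronic energy in the gas phase. Next, from B3LYP-D3(BJ)/def2-SVP to ωB97X-D/def2-TZVP//B3LYP-D3(BJ)/def2-SVP the barrier, counted from the reactant at its lowest located minimum, rises by 5.8 kcal/mol; both barriers are in electronic energy in the gas phase. Finally, from B3LYP-D3(BJ)/def2-SVP to ωB97M-V/def2-TZVP//B3LYP-D3(BJ)/def2-SVP the barrier, counted from the reactant at its lowest located minimum, rises by 6.2 kcal/mol; both barriers are in electronic energy in the gas phase.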